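The bonds to be made and broken can be read from the reaction as drawn, `C[C:4](/[CH:6]=[C:9](/OC(F)(F)F)[CH:8]=[CH2:2])=[C:5]=O>>C[C:4]1=[CH:6][C:9](OC(F)(F)F)=[CH:8][CH2:2][C:5]1=O`. One new bond forms, C5-C2, between the ketene carbon C5 and the methylene end C2, and no bond breaks. The remaining changes are a shift of double bonds along the chain: C5-C4, C6-C9 and C8-C2 each drop to a single bond, while C4-C6 and C9-C8 each rise to a double bond. The drawn product holds a six-membered carbon ring that bears a ketone, a methyl group and a trifluoromethoxy group. The step drawn here, read from left to right, is a six-electron ring closure of a dienylketene to a cyclohexa-2,4-dienone.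

How high is the saddle point between `C=C/C(=C\C(C)=C=O)OC(F)(F)F` and `CC1=CC(OC(F)(F)F)=CCC1=O`? What happens to that figure as the kind of energy changes? And where does the step lead?

What follows is electronic energy at ωB97M-V/def2-TZVP on geometries from B3LYP-D3(BJ)/def2-SVP in the gas phase wherever nothing else is named, with each barrier counted from the reactant at its lowest located minimum. On this footing, the calculation places the saddle point at a barrier of 13.7 kcal/mol in electronic energy above the reactant at its lowest located minimum at ωB97M-V/def2-TZVP//B3LYP-D3(BJ)/def2-SVP in the gas phase. This figure is the first rung of a ladder. The next rung includes zero-point energy, and the saddle point then carries a barrier of 13.2 kcal/mol in electronic energy with zero-point energy above the reactant at its lowest located minimum at ωB97M-V/def2-TZVP//B3LYP-D3(BJ)/def2-SVP in the gas phase. As a shift, going from electronic energy to electronic energy with zero-point energy at B3LYP-D3(BJ)/def2-SVP in the gas phase moves the barrier, counted from the reactant at its lowest located minimum, by 0.5 kcal/mol, which counts as about the same.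

Enthalpy is the next rung, and here the computed figure is a barrier of 12.5 kcal/mol in enthalpy above the reactant at its lowest located minimum at ωB97M-V/def2-TZVP//B3LYP-D3(BJ)/def2-SVP in the gas phase. Measured from the bare electronic energy, going from electronic energy to enthalpy at B3LYP-D3(BJ)/def2-SVP in the gas phase lowers the barrier, counted from the reactant at its lowest located minimum, by 1.2 kcal/mol.

With every vibration treated as harmonic, the saddle point carries a barrier of 14.5 kcal/mol in free energy (harmonic, 1 atm) above the reactant at its lowest located minimum at ωB97M-V/def2-TZVP//B3LYP-D3(BJ)/def2-SVP in the gas phase. The corresponding shift is stated in the same way: going from electronic energy to free energy (harmonic, 1 atm) at B3LYP-D3(BJ)/def2-SVP in the gas phase moves the barrier, counted from the reactant at its lowest located minimum, by 0.8 kcal/mol, which counts as about the same.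

The soft vibrations can be handled differently. In the treatment of low modes after Grimme, each vibration's entropy lies between that of a harmonic oscillator and that of a free rotor, and the softer the vibration, the closer to the rotor, while zero-point energy and enthalpy stay harmonic. This treatment gives a barrier of 14.1 kcal/mol in free energy (low modes after Grimme, 1 atm) above the reactant at its lowest located minimum at ωB97M-V/def2-TZVP//B3LYP-D3(BJ)/def2-SVP in the gas phase. Its shift reads likewise: going from electronic energy to free energy (low modes after Grimme, 1 atm) at B3LYP-D3(BJ)/def2-SVP in the gas phase moves the barrier, counted from the reactant at its lowest located minimum, by 0.4 kcal/mol, which counts as about the same.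

The final choice on the ladder is the standard state. With harmonic vibrations, the alternative standard state gives a barrier of 14.5 kcal/mol in free energy (harmonic, 1 M) above the reactant at its lowest located minimum at ωB97M-V/def2-TZVP//B3LYP-D3(BJ)/def2-SVP in the gas phase. With the low modes after Grimme, it gives a barrier of 14.1 kcal/mol in free energy (low modes after Grimme, 1 M) above the reactant at its lowest located minimum at ωB97M-V/def2-TZVP//B3LYP-D3(BJ)/def2-SVP in the gas phase.

That leaves the end of the path. The step has a -33.9 kcal/mol reaction energy in electronic energy between the minima at the two ends of the path at ωB97M-V/def2-TZVP//B3LYP-D3(BJ)/def2-SVP in the gas phase. The same minima show a -33.6 kcal/mol reaction energy in electronic energy between the minima at the two ends of the path at B3LYP-D3(BJ)/def2-SVP in the gas phase.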